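What happens when this oxygen-bridged bicycle comes apart, and how high is its barrier?

Let us read the groups off the drawing: `c1coc([C:6]2=[CH:4][C@H:7]3O[C@@H:3]2[CH:2]=[CH:5]3)n1>>[CH:5]#[CH:2].c1coc(-[c:6]2[cH:3]o[cH:7][cH:4]2)n1`. The skeleton of the reactant is a six-membered carbon ring with one oxygen atom bridging across it, and that bridge divides the skeleton into two five-membered rings that share the oxygen. C3 and C7 are the two carbons that carry the bridging oxygen, and each also bears one hydrogen. C6 stands next to C3 and carries the only substituent, an oxazole ring joined through the carbon between its oxygen and its nitrogen. C4, next to C7, bears a hydrogen and is joined to C6 by a double bond. On the other side of the skeleton lie C2 and C5, each with one hydrogen and joined to each other by a double bond; C2 is attached to C3, and C5 to C7.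

Now read across the arrow. The right side holds two molecules, so the skeleton must be cut in two places. C3-C2 breaks and C7-C5 breaks, and this frees C2 and C5 as one unit. That unit leaves as acetylene, so C5-C2 rises to a triple bond, with each carbon holding on to its hydrogen. What stays behind is a furan ring, made of the bridging oxygen, C3, C6, C4 and C7. In it C3-C6 rises to a double bond, C4-C7 rises to a double bond, and C6-C4 drops to a single bond. The bridging oxygen keeps its bonds to C3 and C7, no hydrogen moves, and no bond of the oxazole ring changes. The oxazole ring stays on C6, a furan carbon with no bond to the oxygen.

How high is the pass that leads there? Energies are electronic, at B3LYP-D3(BJ)/def2-SVP; the barrier is counted from the minimum at the reactant end of the path; each number in a solvent rests on single points at the gas-phase geometries and is set against the gas phase; 0.5 kcal/mol or less counts as about the same. The calculation finds a barrier of 37.2 kcal/mol in the gas phase for this cleavage. Acetonitrile raises the barrier by 0.1 kcal/mol in the conductor-like model and raises it by 1.3 kcal/mol in SMD: the first counts as about the same as in the gas phase. Toluene leaves the barrier unchanged to the tenth of a kcal/mol in the conductor-like model and raises it by 1.6 kcal/mol in SMD: the first counts as about the same as in the gas phase. Between the two solvents in the conductor-like model the barrier differs by 0.1 kcal/mol, which counts as about the same. The charges are IAO charges. The labelled atoms are C2, C3, C4, C5, C6 and C7, the carbons of the drawn skeleton; at them C3-C2 and C7-C5 break, C3-C6 and C4-C7 rise to double bonds, C5-C2 rises to a triple bond and C6-C4 drops to a single bond. Signs aside, the labelled atoms bear 0.12 e more charge at the transition state than at the reactant end of the path. Of every 100 steps computed alike whose labelled atoms bear over 0.10 e more charge, signs aside, at the transition state, acetonitrile in the conductor-like model lowers the barrier in 64, leaves it about the same in 20 and raises it in 16: this step is one of the 20 with about the same barrier; in SMD acetonitrile raises this step's barrier.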